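I start at the reactant end, with the two molecules as drawn. The reaction I have to follow is `CC(=O)[C:7]#[N+:1][N-:5]C.C[C:4]#[C:8]C(F)(F)F>>CC(=O)[c:7]1[n:1][n:5](C)[c:4](C)[c:8]1C(F)(F)F`.

I take the left-hand molecule. C7 carries the acetyl group and is triply bonded to N1. N1 is drawn positive and is bonded to N5. N5 is drawn negative and carries a methyl group. So the two signs sit on neighbouring nitrogens. Now the right-hand molecule. C4 and C8 are joined by a triple bond. C4 carries a methyl group. C8 carries the trifluoromethyl group.

As drawn, from left to right, this step is a 1,3-dipolar cycloaddition of a nitrile imine to an alkyne.

Next I pair the atoms. C7 must bond to C8. N5 must bond to C4. Two bonds form, C7-C8 and N5-C4. The drawn product has one five-membered ring with two neighbouring nitrogens in it. I walk round that ring: C7, N1, N5, C4, C8, and back to C7. The acetyl group stays on C7 and the methyl group stays on N5. C4 and C8 keep their groups too. N1 is the one ring atom that carries no group.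

That is all the drawing gives me. The rest I have to take along the path, so I fix my terms now: unless something else is named, an energy here is an electronic energy at B3LYP-D3(BJ)/def2-SVP in the gas phase and a barrier is counted from the complex of the two partners. For the bonds, bond orders are Wiberg bond orders in the IAO basis and charges are IAO charges.

I keep my eye on four atoms: C7 and C8, N5 and C4. Where do they stand near the start of the stretch in which the bonds change?

At 1% of the stretch of the path in which the bonds change, the electronic energy at B3LYP-D3(BJ)/def2-SVP in the gas phase is 7.1 kcal/mol above the complex of the two partners, with C7-C8 at 2.65 Å (bond order 0.07), N5-C4 at 2.62 Å (0.07).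

Now I look for the top of the climb. Where does the transition state lie?

The transition state lies at 25% of the stretch of the path in which the bonds change.

How high is it?

The climb comes out as a barrier of 9.9 kcal/mol in electronic energy above the complex of the two partners at B3LYP-D3(BJ)/def2-SVP in the gas phase. Right beside it stands a barrier of 11.2 kcal/mol in electronic energy above the complex of the two partners at ωB97M-V/def2-TZVP//B3LYP-D3(BJ)/def2-SVP in the gas phase.

How far have the bond changes come at the transition state?

Judged by how far the bond changes have come at the transition state, 16% on average (under 40% early, over 60% late), the transition state is early; the per cent of the stretch says where it lies on the way, which is another measure.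

Along the path the bonds change in one stage.

I go on along the path and return to the same four atoms. Where do C7 and C8, N5 and C4 stand around the middle of the stretch?

At 51% of the stretch of the path in which the bonds change, the electronic energy at B3LYP-D3(BJ)/def2-SVP in the gas phase is 1.4 kcal/mol below the complex of the two partners, with C7-C8 at 2.02 Å (bond order 0.60), N5-C4 at 2.06 Å (0.54).

From here, the path goes on beyond the point at 51% of that stretch: the energy there is still 102.0 kcal/mol above the minimum at the product end of the path. For the whole step the calculation finds a reaction energy that comes to -103.4 kcal/mol in electronic energy between the minima at the two ends of the path at B3LYP-D3(BJ)/def2-SVP in the gas phase.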